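`O=[C:4]=[CH:2]/[CH:9]=[CH:6]\[CH:7]=[CH:8]\C1CCC1`

The two reacting atoms sit at opposite ends of one open chain: C4 is the ketene carbon, double-bonded to oxygen and to C2, and C8 bears one hydrogen and a cyclobutyl group, a four-membered carbon ring. The step as drawn is `O=[C:4]=[CH:2]/[CH:9]=[CH:6]\[CH:7]=[CH:8]\C1CCC1>>O=[C:4]1[CH:2]=[CH:9][CH:6]=[CH:7][C@H:8]1C1CCC1`. The step drawn here, read from left to right, is a six-electron ring closure of a dienylketene to a cyclohexa-2,4-dienone. Between the two ends stand C2, C9, C6 and C7, each with one hydrogen. The double bonds of the chain are C4-C2, C9-C6 and C7-C8. At C9-C6, the drawing places C2 and C7 on the same side; at C7-C8, it places C6 and the cyclobutyl group on opposite sides. One new bond forms, C4-C8, and it closes a six-membered carbon ring. C4-C2, C9-C6 and C7-C8 each drops to a single bond; C2-C9 and C6-C7 each rises to a double bond. C4 is now a ring carbonyl carbon, and C8 is a stereocentre bonded to C4, C7, one hydrogen and the cyclobutyl group. Electronic energies in the gas phase, barriers from the minimum at the reactant end of the path; both levels on geometries from B3LYP-D3(BJ)/def2-SVP. The barrier of this step: 6.0 kcal/mol at B3LYP-D3(BJ)/def2-SVP; 9.9 kcal/mol at ωB97M-V/def2-TZVP; the move, +3.9 kcal/mol. In its class 67 steps are computed alike, median move +3.7 kcal/mol; eight of ten moves range from +3.3 kcal/mol to +3.9 kcal/mol: this step lies at the upper edge of that span. What carries over to a next step computed alike is the barrier at B3LYP-D3(BJ)/def2-SVP plus the class's median, with an allowance of 0.4 kcal/mol, as an estimate of the barrier at ωB97M-V/def2-TZVP: in eight of ten cases or more a counted step stayed within the allowance. Before anything is added, this step's two barriers stand 3.9 kcal/mol apart; the median puts the sum at 9.7 kcal/mol, a distance of 0.2 kcal/mol: within the allowance. This step is one of the 67 steps counted.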